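`c1cncc([C:9](=[O:7])/[CH:5]=[CH:2]\[O:3][SiH3:1])c1`

A: Start with the drawing. Silicon, bearing three hydrogens, sits on O3, and O3 sits on C2. C2 is double-bonded to C5, and C5 is joined to C9, which carries the carbonyl oxygen O7 and the pyridine ring. The step as drawn is `c1cncc([C:9](=[O:7])/[CH:5]=[CH:2]\[O:3][SiH3:1])c1>>c1cncc(/[C:9]([O:7][SiH3:1])=[CH:5]/[CH:2]=[O:3])c1`.

B: Which bonds change?

A: O7-Si1 forms and O3-Si1 breaks. Along the chain, C2-O3 rises to a double bond, C5-C2 drops to a single bond, C9-C5 rises to a double bond, and O7-C9 drops to a single bond.

B: Give it its name.

A: As drawn, from left to right, this step is a 1,5-shift of a silyl group between the two oxygens of a silyl enol ether of a 1,3-dicarbonyl compound.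

B: What would one expect from the structures alone, before any energy?

A: The forecaster pictured silicon bound to both oxygens at once, in a roughly trigonal bipyramidal arrangement. It reasoned that silicon would tolerate hypervalency readily. The forecaster argued that the two oxygens would already stand cis across the enone, so that little reorganization would be needed.

B: And the bare silyl group?

A: An unsubstituted silyl group should leave silicon open and should keep the barrier moderate.

B: What about the two ends of the step?

A: The forecaster reasoned that a ketone would be more stabilized than an aldehyde. It thought the product would gain an aryl-conjugated double bond bearing the silyloxy group, and it judged that gain to weigh less than the lost ketone. The forecaster concluded that the product would lie above the reactant.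

B: Now the calculation. How high is the climb?

A: Unless something else is named, an energy here is an electronic energy at ωB97M-V/def2-TZVP on geometries from B3LYP-D3(BJ)/def2-SVP in the gas phase, and a barrier is counted from the reactant at its lowest located minimum. The step has a barrier of 5.9 kcal/mol in electronic energy above the reactant at its lowest located minimum at ωB97M-V/def2-TZVP//B3LYP-D3(BJ)/def2-SVP in the gas phase. The blind forecast of 22.0 kcal/mol for the barrier in electronic energy above the reactant at its lowest located minimum at ωB97M-V/def2-TZVP//B3LYP-D3(BJ)/def2-SVP in the gas phase was 16.1 kcal/mol too high.

B: Can the count start anywhere else?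

A: Counted along the path itself, the step has a barrier of 5.9 kcal/mol in electronic energy above the minimum at the reactant end of the path at ωB97M-V/def2-TZVP//B3LYP-D3(BJ)/def2-SVP in the gas phase.

B: Which levels stand beside that one, on the same structures?

A: On the geometries optimised at B3LYP-D3(BJ)/def2-SVP, the saddle point's and those of the minima on both sides, the barrier in electronic energy above the reactant at its lowest located minimum in the gas phase comes to 5.7 kcal/mol at B3LYP-D3(BJ)/def2-SVP, 7.4 kcal/mol at ωB97X-D/6-311+G(d,p), 6.2 kcal/mol at ωB97X-D/def2-SVP and 5.9 kcal/mol at ωB97M-V/def2-TZVP.

B: And the shifts against the level of the geometries?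

A: Going from B3LYP-D3(BJ)/def2-SVP to ωB97X-D/6-311+G(d,p)//B3LYP-D3(BJ)/def2-SVP, in electronic energy in the gas phase, raises the barrier, counted from the reactant at its lowest located minimum, by 1.7 kcal/mol. Then, going from B3LYP-D3(BJ)/def2-SVP to ωB97X-D/def2-SVP//B3LYP-D3(BJ)/def2-SVP, in electronic energy in the gas phase, moves the barrier, counted from the reactant at its lowest located minimum, by 0.5 kcal/mol, which counts as about the same.

B: Add a polar continuum.

A: Going from the gas phase to a conductor-like polarizable continuum model of acetonitrile at B3LYP-D3(BJ)/def2-SVP, in electronic energy, lowers the barrier, counted from the reactant at its lowest located minimum, by 1.3 kcal/mol. With the second model, going from the gas phase to the SMD (solvation model based on density) continuum model of acetonitrile at B3LYP-D3(BJ)/def2-SVP, in electronic energy, lowers the barrier, counted from the reactant at its lowest located minimum, by 1.5 kcal/mol.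

B: And the other continuum medium?

A: Going from the gas phase to a conductor-like polarizable continuum model of toluene at B3LYP-D3(BJ)/def2-SVP, in electronic energy, moves the barrier, counted from the reactant at its lowest located minimum, by 0.7 kcal/mol, which counts as about the same. With the second model, going from the gas phase to the SMD (solvation model based on density) continuum model of toluene at B3LYP-D3(BJ)/def2-SVP, in electronic energy, moves the barrier, counted from the reactant at its lowest located minimum, by 0.6 kcal/mol, which counts as about the same.

B: Where does the step lead?

A: The step shows a reaction energy in electronic energy between the minima at the two ends of the path at ωB97M-V/def2-TZVP//B3LYP-D3(BJ)/def2-SVP in the gas phase that comes to 1.4 kcal/mol. The calculation also has a reaction energy in electronic energy between the minima at the two ends of the path at B3LYP-D3(BJ)/def2-SVP in the gas phase that comes to 1.0 kcal/mol. The two sides show a reaction energy in electronic energy between the separate, relaxed molecules of the two sides at ωB97M-V/def2-TZVP//B3LYP-D3(BJ)/def2-SVP in the gas phase that comes to 1.3 kcal/mol. The blind forecast of 3.0 kcal/mol for the reaction energy in electronic energy between the separate, relaxed molecules of the two sides at ωB97M-V/def2-TZVP//B3LYP-D3(BJ)/def2-SVP in the gas phase was 1.7 kcal/mol too high, which counts as a hit.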